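`CS/[CH:9]=[CH:1]/[CH:8]=[CH2:2].COC(=O)[CH:6]=[CH2:5]`

What can be read off the drawings before anything is computed? Each diene carries one group on its end carbon C9: a methylthio group in `[CH2:2]=[CH:8]/[CH:1]=[CH:9]/SC`, a methyl group in `[CH2:2]=[CH:8]/[CH:1]=[CH:9]/C`. The partner in both reactions is `[CH2:5]=[CH:6]C(=O)OC`, with its ester group on C6. Two bonds form, C2-C5 and C9-C6, and the varied group stands on an atom that gains one of them. In the ring that closes, C9 with its group lies next to C6 with the ester group. For each member, the reacting atoms form a ring of six atoms on an exo path, with the ester's carbonyl group s-cis to the C5-C6 double bond.

What should the change do to the barrier? The forecaster reasoned that a methyl group would be a weak donor and would help only a little. The forecaster expected the sulfur lone pair to conjugate with the diene and to raise its reactivity toward the alkene of the ester. Sulfur should also stabilize the charge developing at the transition state. The forecaster expected the methylthio member to have the lower barrier, and it guessed a definite size for the gap.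

Unless something else is named, an energy here is an electronic energy at ωB97M-V/def2-TZVP on geometries from B3LYP-D3(BJ)/def2-SVP in the gas phase, and a barrier is counted from the separated molecules. Concerning the direction of the effect, the blind forecast that the methylthio member would have the lower barrier holds: the barrier in electronic energy above the separated molecules at ωB97M-V/def2-TZVP//B3LYP-D3(BJ)/def2-SVP in the gas phase for the methyl member, 16.5 kcal/mol, is higher than that for the methylthio member, 15.4 kcal/mol. The blind forecast of 2.5 kcal/mol for the gap by which the methylthio member would lie below the other, both barriers taken in electronic energy above the separated molecules at ωB97M-V/def2-TZVP//B3LYP-D3(BJ)/def2-SVP in the gas phase, came out 1.4 kcal/mol too large, which counts as a hit. For the one change on C9, the barrier in electronic energy above the separated molecules at ωB97M-V/def2-TZVP//B3LYP-D3(BJ)/def2-SVP in the gas phase of the methylthio member lies 1.1 kcal/mol below that of the methyl member.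

What has to be known about the transition states themselves? Charges are IAO charges and bond orders are Wiberg bond orders in the IAO basis, at B3LYP-D3(BJ)/def2-SVP. The group stands on C9. The bond to ask about next is C9-C6, which closes on that atom. How far has it come beside C2-C5? At the transition state of the methyl member, C9-C6 is less advanced than C2-C5, and C2-C5 is further along than C9-C6 at the transition state of the methylthio member. How evenly do the two bonds change? The synchronicity at the transition state of the methylthio member, 0.60, is smaller than that at the transition state of the methyl member, 0.70. And where on the path do these structures stand? The transition state is early in both members.

What charge sits on the atom that carries the group? The charge on C9 at the transition state of the methyl member, -0.08 e, is more positive than that at the transition state of the methylthio member, -0.23 e. What of the other reacting atoms and the overall progress? The two members are about the same in the mean share of their change in bond order that the two forming bonds have made, the charge on C2, the charge on C5 and the charge on C6, all at the transition state.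

Where does the step end? The reaction energy in electronic energy between the separate, relaxed molecules of the two sides at ωB97M-V/def2-TZVP//B3LYP-D3(BJ)/def2-SVP in the gas phase for the methyl member, -45.5 kcal/mol, and that for the methylthio member, -46.2 kcal/mol, are about the same.

Does the order of the two barriers hang on the method? The barrier in electronic energy above the separated molecules at B3LYP-D3(BJ)/def2-SVP in the gas phase for the methyl member, 9.0 kcal/mol, is higher than that for the methylthio member, 7.4 kcal/mol.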